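On the left of the arrow stand an aldehyde, with a branched alkene carbon right next to its carbonyl carbon, and a secondary amine with two methyl groups on its nitrogen: `C=[C:5](C)[CH:7]=O.C[NH:8]C>>C=[C:5](C)[N:8](C)C.O=[CH2:7]`. What changes in this step is this: a carbon-hydrogen bond forms, a carbon-nitrogen bond forms, a carbon-carbon bond breaks and a hydrogen-nitrogen bond breaks; the class of this step holds steps that start from two molecules, taken from a public data set and computed anew, that share one pattern of such changes with it. The sorting looks at the changing bonds and at which of them share an atom, at nothing beyond in the molecules; the members hold up to 10 non-hydrogen atoms. The aldehyde is `C=[C:5](C)[CH:7]=O`. Its carbonyl carbon C7 carries one hydrogen and the oxygen, and a single bond ties it to C5. C5 is the alkene carbon, and it carries no hydrogen: its three neighbours are a methyl carbon, the methylene end of the double bond, and C7. The amine is dimethylamine, `C[NH:8]C`, and N8 carries two methyl groups and H8, its one hydrogen. Neither molecule carries a formal charge or a ring as drawn. In this step N8-H8 breaks and H8-C7 forms; C5-C7 breaks and N8-C5 forms. At the saddle point the reacting atoms H8, C7, C5 and N8 form a ring of four atoms. The new bonds leave C5 bearing the dimethylamino group, in `C=C(C)N(C)C`, and C7 bearing two hydrogens and its oxygen, in formaldehyde, `C=O`. B3LYP-D3(BJ)/def2-SVP, gas phase, for energies, geometries and harmonic frequencies alike; in this class two molecules meet at the saddle point, and both barriers count from the separated molecules. Zero-point energy is what a molecule's vibrations keep at absolute zero; a barrier takes in its change from starting point to saddle point. This step has an electronic barrier of 75.1 kcal/mol; with zero-point energy it stands at 73.5 kcal/mol: a correction of -1.6 kcal/mol. 88 steps of the class are counted: their median correction is -1.9 kcal/mol, and four of five run from -2.9 kcal/mol to -0.5 kcal/mol; this step's correction lies inside that range. For a further step of the class: its electronic barrier less 1.9 kcal/mol, margin 1.4 kcal/mol: enough in at least four of five counted steps. 75.1 kcal/mol less 1.9 kcal/mol leaves 73.2 kcal/mol; computed: 73.5 kcal/mol; the gap, 0.3 kcal/mol, lies inside the margin.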